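`FC(F)(F)[C:5]#[CH:7].C[S:1][OH:8]`

A trifluoromethyl group sits on C5 of the terminal alkyne, and the neighbouring C7 carries a hydrogen; in the sulfenic acid, S1 bears a methyl group and O8, and O8 bears H8: `FC(F)(F)[C:5]#[CH:7].C[S:1][OH:8]>>C[S@@:1](/[CH:7]=[CH:5]/C(F)(F)F)=[O:8]`. As drawn, from left to right, this step is a syn addition of a sulfenic acid to an alkyne over five centres, giving the vinyl sulfoxide. The two reactants give a single molecule. Two bonds are new on the product side: C7-S1 joins the hydrogen-bearing alkyne carbon to sulfur, and C5-H8 joins the carbon with the trifluoromethyl group to the hydrogen of the acid. One bond is gone, O8-H8, as H8 passes from O8 to C5. C5-C7, a triple bond in the alkyne, is a double bond in the product. C5 carries the former H8 and the trifluoromethyl group, and C7 carries S1 and its own hydrogen. S1 bears the methyl group, C7 and O8, which is drawn doubly bonded to it. The drawing places S1 and the trifluoromethyl group on opposite sides of the double bond, with S1 and H8 on the same side. The energies are electronic, in the gas phase; reaction energies are differences between the separate, relaxed molecules of the two sides; the geometries come from B3LYP-D3(BJ)/def2-SVP and stay the same at both levels. From B3LYP-D3(BJ)/def2-SVP to ωB97M-V/def2-TZVP this step's reaction energy goes from -32.3 kcal/mol to -37.9 kcal/mol; that is a shift of -5.6 kcal/mol. In this class, with 289 steps counted, the same change of level shifts the reaction energy by -4.4 kcal/mol in the median, by -5.1 kcal/mol to -2.8 kcal/mol in eight of ten; among those counted, this step lies under that span. For a further step of this class, take 4.4 kcal/mol off its reaction energy at B3LYP-D3(BJ)/def2-SVP to estimate the one at ωB97M-V/def2-TZVP; 1.6 kcal/mol is the margin, as far as that span reaches from the median; the margin tells how well the one level can stand in for the other in this class, not how accurate either is. Applied to this step, the rule turns -32.3 kcal/mol into -36.7 kcal/mol (less 4.4 kcal/mol); the value computed at ωB97M-V/def2-TZVP is -37.9 kcal/mol, a gap of 1.2 kcal/mol, inside the margin; a step beyond the span's end nearer the median can still lie inside the margin, which is the span's longer side.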